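`CC[C:3](/[CH:4]=[N:5]/COC(C)=O)=[N+:2]=[N-:1]`

C3 carries the ethyl group and the diazo group, with N2 bound to C3 and N1 at the far end. C4 has one hydrogen, binds C3 and is double-bonded to N5. N5 carries a methylene linked through oxygen to an acetyl group. The step as drawn: `CC[C:3](/[CH:4]=[N:5]/COC(C)=O)=[N+:2]=[N-:1]>>CC[c:3]1[cH:4][n:5](COC(C)=O)[n:1][n:2]1`. As drawn, from left to right, this step is a ring closure of an alpha-diazoimine to a 1,2,3-triazole. N5-N1 forms, and no drawn bond breaks. The product has a five-membered ring of three nitrogens and two carbons.

The forecaster pictured the N5 lone pair reaching over to N1. It reasoned that the chain should need only a cheap turn about the C3-C4 single bond. The forecaster expected an easy closure because the lone pair and the electrophilic end of the diazo group should already be polarized the right way. It thought the developing ring should help the transition state too. It judged that the ethyl group should stay out of the way and that the group on N5 should raise the barrier slightly. The forecaster expected a climb somewhat above the bare cost of bending the chain. It reasoned that a high-energy diazo group and an imine should give way to a triazole with a new nitrogen-nitrogen bond, and that this should release a lot of energy.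

Ground rules for these notes: unless something else is named, an energy here is an electronic energy at ωB97M-V/def2-TZVP on geometries from B3LYP-D3(BJ)/def2-SVP in the gas phase and a barrier is counted from the reactant at its lowest located minimum. The calculation arrives at a barrier of 10.0 kcal/mol in electronic energy above the reactant at its lowest located minimum at ωB97M-V/def2-TZVP//B3LYP-D3(BJ)/def2-SVP in the gas phase. On the climb, the blind forecast of 13.0 kcal/mol for the barrier in electronic energy above the reactant at its lowest located minimum at ωB97M-V/def2-TZVP//B3LYP-D3(BJ)/def2-SVP in the gas phase lies 3.0 kcal/mol over the calculated value.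

Zero-point energy is the vibrational energy a molecule keeps even at absolute zero. With that term included, the step has a barrier of 9.7 kcal/mol in electronic energy with zero-point energy above the reactant at its lowest located minimum at ωB97M-V/def2-TZVP//B3LYP-D3(BJ)/def2-SVP in the gas phase. Enthalpy comes next, with a barrier of 9.2 kcal/mol in enthalpy above the reactant at its lowest located minimum at ωB97M-V/def2-TZVP//B3LYP-D3(BJ)/def2-SVP in the gas phase. At B3LYP-D3(BJ)/def2-SVP in the gas phase, enthalpy in place of electronic energy moves the barrier, counted from the reactant at its lowest located minimum, by 0.8 kcal/mol: the two values count as about the same. The free energy picture starts from a barrier of 9.9 kcal/mol in free energy (harmonic, 1 atm) above the reactant at its lowest located minimum at ωB97M-V/def2-TZVP//B3LYP-D3(BJ)/def2-SVP in the gas phase. Treating the low modes differently gives a barrier of 10.1 kcal/mol in free energy (low modes after Grimme, 1 atm) above the reactant at its lowest located minimum at ωB97M-V/def2-TZVP//B3LYP-D3(BJ)/def2-SVP in the gas phase. Changing the standard state on the harmonic route gives a barrier of 9.9 kcal/mol in free energy (harmonic, 1 M) above the reactant at its lowest located minimum at ωB97M-V/def2-TZVP//B3LYP-D3(BJ)/def2-SVP in the gas phase. The same change on the other route gives a barrier of 10.1 kcal/mol in free energy (low modes after Grimme, 1 M) above the reactant at its lowest located minimum at ωB97M-V/def2-TZVP//B3LYP-D3(BJ)/def2-SVP in the gas phase.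

Swapping the method is the last variation: on the geometries optimised at B3LYP-D3(BJ)/def2-SVP, the saddle point's and those of the minima on both sides, the barrier in electronic energy above the reactant at its lowest located minimum in the gas phase comes to 10.0 kcal/mol at B3LYP-D3(BJ)/def2-SVP, 9.6 kcal/mol at B3LYP-D3(BJ)/6-31G(d), 12.1 kcal/mol at M06-2X/6-31G(d) and 10.0 kcal/mol at ωB97M-V/def2-TZVP. From B3LYP-D3(BJ)/def2-SVP to B3LYP-D3(BJ)/6-31G(d)//B3LYP-D3(BJ)/def2-SVP the barrier, counted from the reactant at its lowest located minimum, moves by 0.4 kcal/mol: the two values count as about the same; both barriers are in electronic energy in the gas phase. Next, from B3LYP-D3(BJ)/def2-SVP to M06-2X/6-31G(d)//B3LYP-D3(BJ)/def2-SVP the barrier, counted from the reactant at its lowest located minimum, rises by 2.1 kcal/mol; both barriers are in electronic energy in the gas phase.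

Now where the step leads. The path ends with a reaction energy that comes to -27.5 kcal/mol in electronic energy between the minima at the two ends of the path at ωB97M-V/def2-TZVP//B3LYP-D3(BJ)/def2-SVP in the gas phase. The step shows a reaction energy that comes to -26.6 kcal/mol in electronic energy between the reactant and the product, each at its lowest located minimum at ωB97M-V/def2-TZVP//B3LYP-D3(BJ)/def2-SVP in the gas phase. The path also carries a reaction energy that comes to -23.6 kcal/mol in electronic energy between the minima at the two ends of the path at B3LYP-D3(BJ)/def2-SVP in the gas phase. On the overall energy change, the blind forecast of -36.0 kcal/mol for the reaction energy in electronic energy between the reactant and the product, each at its lowest located minimum at ωB97M-V/def2-TZVP//B3LYP-D3(BJ)/def2-SVP in the gas phase lies 9.4 kcal/mol under the calculated value.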